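Start with the groups on the reacting atoms, straight off the drawing: `Brc1ccc([C@H:9]([O:1][CH:2]=[CH2:4])[CH:3]=[CH2:6])cc1>>Brc1ccc(/[CH:9]=[CH:3]/[CH2:6][CH2:4][CH:2]=[O:1])cc1`. The step drawn here, read from left to right, is a Claisen-type [3,3]-sigmatropic rearrangement of an allyl vinyl or allyl aryl ether, sulfide or amine. C9 is a stereocentre bearing one hydrogen, a benzene ring with bromine para to it, the ether oxygen O1 and C3. C3 carries one hydrogen and is doubly bonded to C6, a terminal methylene. On the other side of the oxygen, C2 carries one hydrogen and is doubly bonded to C4, also a terminal methylene. The reacting atoms, in sequence, are C4, C2, O1, C9, C3 and C6; at the saddle point they form a ring of six atoms, in a chair shape. Across the step, C4-C6 forms and O1-C9 breaks. C4-C2 drops to a single bond, and C3-C6 drops to a single bond. C2-O1 rises to a double bond, leaving C2 as the aldehyde carbon of the open-chain product. C9-C3 rises to a double bond, drawn trans, with the bromine-bearing ring on C9, and C4 and C6 are now linked methylene groups. Measured from the reactant at its lowest located minimum, the two barriers share one level, B3LYP-D3(BJ)/def2-SVP in the gas phase, which also gave geometries and harmonic frequencies; in this class one molecule passes through the saddle point. Zero-point energy is what a molecule's vibrations keep at absolute zero; a barrier takes in its change from starting point to saddle point. This step's barrier: 24.4 kcal/mol in electronic energy, 23.0 kcal/mol with zero-point energy; the correction is -1.4 kcal/mol. The class is counted over 2,211 steps: their median correction is -1.4 kcal/mol, and four in five of them fall between -1.8 kcal/mol and -0.9 kcal/mol; the step told here lies inside that range. Taking 1.4 kcal/mol off the electronic barrier of each of these steps gave the one with zero-point energy to within 0.5 kcal/mol in at least four cases in five: the margin to keep. Here: 23.0 kcal/mol with the median correction, 23.0 kcal/mol by the calculation: 0.0 kcal/mol apart, inside the margin.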